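The forecaster thought of a ketene and an aldehyde that would add to each other and would close a four-membered lactone ring. Here partner A is `C[C:8](=[C:6]=O)C(C)C`, which bears C6 and C8, and partner B is `[O:4]=[CH:2]C1CC1`, which bears C2 and O4. As drawn, C8 carries a methyl and an isopropyl group, C2 carries a cyclopropyl group and a hydrogen, and C6 is bonded to C8 and to its own oxygen. New bonds form between C8 and C2 and between C6 and O4, while C8-C6 and C2-O4 each drop to a single bond.

The forecaster reasoned that O4 would be the nucleophilic end of the aldehyde and would attack C6. It reasoned that C6 should be strongly electrophilic between its oxygen and the cumulated double bond. The forecaster argued that the two groups on C8 and the cyclopropyl group on C2 would hold those two carbons apart. It expected the carbon-oxygen contact to be partly formed at the transition state, and it expected the carbon-carbon contact to be at its very beginning there. The forecaster assumed an uncatalysed reaction with no acid to activate the aldehyde. It expected the two partners to need a crossed approach, and it expected the ring of four atoms to cost energy on closing. The forecaster guessed a value for the free energy barrier from these considerations, counted from the weakly bound complex. The forecaster concluded that the transition state would be central when averaged over both bonds.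

In the calculation, the path has a single stage. For the orbitals of the two partners, the computed structures place the HOMO of partner A at -5.9 eV at B3LYP-D3(BJ)/def2-SVP and the LUMO of partner B at -0.6 eV at B3LYP-D3(BJ)/def2-SVP. The gap from the HOMO of partner B to the LUMO of partner A at B3LYP-D3(BJ)/def2-SVP, 6.2 eV, is larger than the gap from the HOMO of partner A to the LUMO of partner B at B3LYP-D3(BJ)/def2-SVP, 5.2 eV. Distances are the next question, beginning with the bond between the two carbons. The optimised structure has C8-C2 measuring 2.37 Å at the transition state. The forecast of 2.40 Å for C8-C2 was 0.03 Å too long, which counts as a hit. The bond to oxygen comes next, with C6-O4 measuring 1.79 Å. The forecast of 1.85 Å for C6-O4 was 0.06 Å too long, which counts as a hit. The closed ring has C8-C2 measuring 1.56 Å at the product end of the path and C6-O4 measuring 1.36 Å.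

Bond orders give a second measure of the same structure. The charges are IAO charges and the bond orders are of Wiberg's kind, in the IAO basis, at B3LYP-D3(BJ)/def2-SVP. The two new bonds show a C8-C2 bond order of 0.27 at the transition state and a C6-O4 bond order of 0.42. The two bonds drawn double in the partners show a C8-C6 bond order of 1.36 and a C2-O4 bond order of 1.34. C8-C2 has made 28% of its change in bond order, and C6-O4 has made 39% of its change in bond order. The two forming bonds have made 34% of their change in bond order on average, with a synchronicity of 0.84 at the transition state. The blind forecast that the transition state would be central does not hold: the saddle point is early.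

Energies are the remaining question, and they need a convention. Energies are given in free energy (harmonic, 1 M) at ωB97M-V/def2-TZVP//B3LYP-D3(BJ)/def2-SVP in the gas phase, unless something else is named, and a barrier is counted from the complex of the two partners. For the step from end to end, the calculation finds a reaction energy of -21.8 kcal/mol in free energy (harmonic, 1 M) between the minima at the two ends of the path at ωB97M-V/def2-TZVP//B3LYP-D3(BJ)/def2-SVP in the gas phase. The effect of a surrounding medium comes next. Going from the gas phase to the SMD (solvation model based on density) continuum model of acetonitrile at B3LYP-D3(BJ)/def2-SVP, in electronic energy, moves the barrier, counted from the separated molecules, by 0.3 kcal/mol, which counts as about the same. Going from the gas phase to the SMD (solvation model based on density) continuum model of toluene at B3LYP-D3(BJ)/def2-SVP, in electronic energy, moves the barrier, counted from the separated molecules, by 0.7 kcal/mol, which counts as about the same. What stays open is the height of the climb itself. Keeping the structures of the saddle point and of the minima on both sides as B3LYP-D3(BJ)/def2-SVP gave them, the barrier in free energy (harmonic, 1 M) above the complex of the two partners in the gas phase is 33.7 kcal/mol at B3LYP-D3(BJ)/def2-SVP, 36.1 kcal/mol at M06-2X/6-311+G(d,p), 31.6 kcal/mol at PBE0-D3(BJ)/def2-TZVP, 36.3 kcal/mol at ωB97X-D/def2-SVP and 35.3 kcal/mol at ωB97M-V/def2-TZVP. The blind forecast of 30.0 kcal/mol for the barrier in free energy (harmonic, 1 M) above the complex of the two partners at ωB97M-V/def2-TZVP//B3LYP-D3(BJ)/def2-SVP in the gas phase was 5.3 kcal/mol too low.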